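Start from the structures, and from what sits at the reacting atoms: `CO[c:2]1[cH:9][cH:5]oc(=O)[cH:7]1.C[C:8]#[C:6]Br>>CO[C:2]1=[CH:9][C@H:5]2OC(=O)[C@@H:7]1[C:8](C)=[C:6]2Br`. The step drawn here, read from left to right, is a Diels-Alder reaction of a 2-pyrone with an alkyne.

The pyrone ring has six members, five carbons and one oxygen. Going round from the ring oxygen: C5 is bonded directly to that oxygen and carries one hydrogen; C9 comes next, also with one hydrogen; then C2, which carries the methoxy group; then C7, with one hydrogen. C7 is bonded to the lactone carbonyl carbon, and that carbon is bonded to the ring oxygen. So the two reacting ring ends, C5 and C7, flank the lactone link: C5 on its oxygen side, C7 on its carbonyl side. The methoxy group sits on C2, directly next to C7. The partner is a short alkyne: C8 carries a methyl group and C6 carries a bromine.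

Two bonds form: C7-C8 and C5-C6. The methyl-bearing alkyne carbon joins the pyrone carbon beside the carbonyl, and the bromine-bearing alkyne carbon joins the pyrone carbon beside the ring oxygen. In the pyrone, drawn with alternating bonds, C7-C2 drops to a single bond, C9-C5 drops to a single bond, and C2-C9 rises to a double bond. The C8-C6 triple bond drops to a double bond.

The product is a bicycle: a new six-membered carbon ring, with the lactone link spanning it as a bridge. Its bridgehead carbons C5 and C7 each carry one hydrogen and a new carbon neighbour.

In this class two molecules meet at the saddle point; level, geometries and harmonic frequencies: B3LYP-D3(BJ)/def2-SVP, gas phase; both barriers count from the separated molecules. Vibrations keep half a quantum each even at absolute zero: the zero-point energy; its change on the way to the saddle point goes into the barrier. This reaction's barrier: 22.1 kcal/mol in electronic energy, 22.8 kcal/mol with zero-point energy; the correction is +0.7 kcal/mol. Four in five of 157 counted reactions of the class show a correction from +0.5 kcal/mol to +1.0 kcal/mol, median +0.7 kcal/mol. For a further reaction of the class: its electronic barrier plus 0.7 kcal/mol, margin 0.3 kcal/mol: enough in at least four of five counted reactions. For this reaction the sum is 22.8 kcal/mol, the computed barrier 22.8 kcal/mol: a gap of 0.0 kcal/mol, inside the margin.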